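The forecaster had the two drawn structures, the list of bonds that change, and nothing numerical. The reactant is `C=NC(C)C(N)OC` and the product is `C=NC(N)C(C)OC`; with labels, `C=[N:7][CH:4](C)[CH:3](N)[O:5]C>>C=[N:7][CH:3](N)[CH:4](C)[O:5]C`. C3 and C4 are neighbours on a short chain. C3 carries an amino group and the methoxy oxygen O5, while C4 carries a methyl group and the imine nitrogen N7. In the product the two heteroatoms have traded places. C3-N7 forms and C4-O5 forms, whereas C3-O5 breaks and C4-N7 breaks. The carbon skeleton stays as it is, and the reacting atoms make up a ring of four atoms at the transition state.

From this the forecaster reasoned that O5 and N7 would both bridge the two carbons during the swap. It reasoned that two carbon-heteroatom bonds would have to be loosened at once, so the cost should be that of an expensive class of step. The forecaster thought the amino group on C3 could support positive character there as O5 departs. It thought the lone pairs on N7 and O5 should help both atoms to bridge, and that the methyl group might add a little support. These helpers were expected to pull the barrier down within the range for such swaps. The forecaster judged reactant and product to be isomers of like stability, so the saddle point should lie near the midpoint of the path. In such a bridged arrangement the two forming bonds were expected to be stretched alike, somewhere between a normal single bond and no contact.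

Now to the optimised saddle point, starting with geometry. The nitrogen contact appears as C3-N7 measuring 2.30 Å at the transition state, and the forecast of 2.05 Å for C3-N7 came out 0.25 Å too short. On the oxygen side the structure has C4-O5 measuring 1.95 Å; here the forecast of 2.05 Å for C4-O5 came out 0.10 Å too long, which counts as a hit. The two departing contacts are found as C3-O5 measuring 2.18 Å and C4-N7 measuring 2.14 Å.

How far has each bond come? A word on terms: by bond order is meant the Wiberg bond order in the IAO basis, by charge the IAO charge, at B3LYP-D3(BJ)/def2-SVP. For the forming pair, C3-N7 stands at 17% of its change in bond order at the transition state, and C4-O5 stands at 36% of its change in bond order. For the breaking pair, C3-O5 stands at 82% of its change in bond order, and C4-N7 stands at 68% of its change in bond order. Over all of them, the four forming and breaking bonds have made 51% of their change in bond order on average. On where the saddle point lies, the blind forecast that the transition state would be central holds: the saddle point is central.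

That leaves the height of the climb. The convention is this: unless something else is named, an energy here is an electronic energy at ωB97M-V/def2-TZVP on geometries from B3LYP-D3(BJ)/def2-SVP in the gas phase, and a barrier is counted from the minimum at the reactant end of the path. The calculation gives a -1.4 kcal/mol reaction energy in electronic energy between the minima at the two ends of the path at ωB97M-V/def2-TZVP//B3LYP-D3(BJ)/def2-SVP in the gas phase. Two other functionals were tried on the same geometries, and one returns a 77.2 kcal/mol barrier in electronic energy above the minimum at the reactant end of the path at B3LYP-D3(BJ)/def2-SVP in the gas phase. The other returns an 87.4 kcal/mol barrier in electronic energy above the minimum at the reactant end of the path at M06-2X/def2-TZVP//B3LYP-D3(BJ)/def2-SVP in the gas phase. The reference method yields an 84.3 kcal/mol barrier in electronic energy above the minimum at the reactant end of the path at ωB97M-V/def2-TZVP//B3LYP-D3(BJ)/def2-SVP in the gas phase. The blind forecast of 52.0 kcal/mol for the barrier in electronic energy above the minimum at the reactant end of the path at ωB97M-V/def2-TZVP//B3LYP-D3(BJ)/def2-SVP in the gas phase came out 32.3 kcal/mol too low.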